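`COC(OC)[C:8](=[O:2])[CH:10]=[C:6]=[O:3].C[CH:5]=[O:9]`

A dimethoxymethyl group on C8 and a methyl group on C5 are what this step carries at its reacting atoms, as drawn in `COC(OC)[C:8](=[O:2])[CH:10]=[C:6]=[O:3].C[CH:5]=[O:9]>>COC(OC)[C:8]1=[CH:10][C:6](=[O:3])[O:9][C@@H:5](C)[O:2]1`. The step drawn here, read from left to right, is a [4+2] cycloaddition of an alpha-oxoketene with a carbonyl compound to a 1,3-dioxin-4-one.

What does the ketene bring? In `COC(OC)[C:8](=[O:2])[CH:10]=[C:6]=[O:3]` the reacting atoms form one chain of five. O2 is double-bonded to C8, C8 is single-bonded to C10, C10 is double-bonded to C6, and C6 is double-bonded to O3. C8 is thus a ketone carbon, and C6 is the ketene carbon. The group on C8 is a carbon with one hydrogen and two methoxy groups; that carbon and its oxygens carry no labels, and none of their bonds changes. C10 bears one hydrogen and no other group.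

What does the aldehyde bring? In `C[CH:5]=[O:9]` the carbonyl lies between C5 and O9. C5 bears the methyl group and one hydrogen, and O9 bears nothing else.

Which new bonds join the two molecules? Two bonds form. O2-C5 joins the ketone oxygen of the ketene to the aldehyde carbon. C6-O9 joins the ketene carbon to the aldehyde oxygen.

What happens to the bonds already there? No bond is drawn as broken: each of them stays between the same two atoms. C5-O9 drops to a single bond. O2-C8 drops to a single bond, and C10-C6 drops to a single bond as well. C8-C10 rises to a double bond. C6-O3 is drawn double on both sides, so O3 remains a carbonyl oxygen on C6.

What stands at the end? The product, `COC(OC)[C:8]1=[CH:10][C:6](=[O:3])[O:9][C@@H:5](C)[O:2]1`, has one six-membered ring. Going round it, the atoms are O2, C8, C10, C6, O9 and C5. Four of them, O2, C8, C10 and C6, come from the ketene, and two, O9 and C5, from the aldehyde. C8 keeps the dimethoxymethyl group and carries the ring double bond to C10, which keeps its hydrogen. C6 is the ring carbonyl carbon, with O3 outside the ring. C5 stands between the ring oxygens O2 and O9, keeps its methyl group and its hydrogen, and is drawn as the one stereocentre of the molecule.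

A bond's progress is the share made of its change in Wiberg bond order from end to end of the path; the energies, electronic, in the gas phase, at B3LYP-D3(BJ)/def2-SVP, count from the complex of the two partners. 5.9 kcal/mol up to the saddle point, -23.5 kcal/mol from end to end of the path. The saddle point in numbers: O2-C5 2.20 Å (bond order 0.16) and C6-O9 2.03 Å (bond order 0.24).

At the saddle point the two forming bonds have come 20% of their way on the mean; its class, 136 steps computed alike, has a median of 24%, with eight of ten from 19% to 32%: this step lies at the lower edge of that span, within a point of its end. Of these steps the half with a reaction energy of -22.6 kcal/mol or under has its saddle points at a median of 22%, the other half at 27%: in this class the bonds have come less far at the saddle points of the more downhill steps; this step is of the more downhill half. Three classes, computed alike and ordered by their median reaction energies, each with that median and, behind it, the median of how far the bonds have come at its saddle points: a [4+2] cycloaddition of an alpha-oxoketene with an alkyne to a 4H-pyran-4-one, 244 steps: -58.4 kcal/mol, 24%; this step's class, 136 steps: -22.6 kcal/mol, 24%; a loss of carbon dioxide from a 1,3,4-oxadiazol-2(3H)-one to a nitrile imine, 89 steps: +38.3 kcal/mol, 70%. On a next step of this step's class allow for 8 points to either side of the class's median: eight of ten or more of its steps lie within that; less far the more downhill that next step is.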